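Question: where between reactant and product does the transition state of `C[C:5]#[N+:1][N-:8]/[CH:7]=[N:4]/CC#N>>C[c:5]1[n:1][n:8][cH:7][n:4]1CC#N` lie, and how high is its barrier?

The step drawn here, read from left to right, is a ring closure of an N-imidoyl nitrile imine to a 4H-1,2,4-triazole.

Start with the drawing. The open chain carries a methyl group on C5, and C5 is triple-bonded to N1, which bears the formal positive charge. N1 is joined to N8, which bears the formal negative charge. N8 is joined to C7, a carbon with one hydrogen, and C7 is double-bonded to N4. N4 carries the cyanomethyl group. One bond forms: C5-N4. The drawn product has a five-membered ring. In that drawing C5-N1 has become a double bond, N8-C7 rises to a double bond and C7-N4 drops to a single bond.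

So the questions are these. How close are the two chain ends at the saddle point? How much of the drawn change in bonding is present there? Does either end of the new bond change its charge on the way?

The optimised saddle point has a C5-N4 distance of 2.43 Å at the transition state, and the closed ring has a C5-N4 distance of 1.38 Å at the product end of the path. By bond order is meant the Wiberg bond order in the IAO basis, by charge the IAO charge, at B3LYP-D3(BJ)/def2-SVP. The saddle point carries a bond order of 0.19 for C5-N4 at the transition state, a bond order of 2.30 for C5-N1 and a bond order of 1.67 for C7-N4, alongside a bond order of 1.26 for N8-C7. C5-N4 has covered 12% of the way to its product bond order, and this is an early transition state.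

Now the two ends of the new bond. The reactant has C5 with a charge of 0.11 e at the reactant end of the path and N4 with a charge of -0.37 e. The saddle point has C5 with a charge of 0.18 e at the transition state and N4 with a charge of -0.37 e.

What does reaching this point cost, and where does the step end? Unless something else is named, barriers are counted from the minimum at the reactant end of the path and given in electronic energy, in the gas phase, at ωB97M-V/def2-TZVP//B3LYP-D3(BJ)/def2-SVP. The calculation gives a barrier of 4.9 kcal/mol in electronic energy above the minimum at the reactant end of the path at ωB97M-V/def2-TZVP//B3LYP-D3(BJ)/def2-SVP in the gas phase. The path has a single stage, and it ends with a -54.6 kcal/mol reaction energy in electronic energy between the minima at the two ends of the path at ωB97M-V/def2-TZVP//B3LYP-D3(BJ)/def2-SVP in the gas phase.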